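Which bonds have to be made and broken to turn the left-hand molecule into the right-hand one in `C/[CH:3]=[C:9](\N)[NH:8][C:5]#N>>[H]/[N:8]=[C:9](\N)[CH:3](C)[C:5]#N`?

The bond to make is C3-C5, and the bond to break is N8-C5. The steps classed with this one are steps that start from one molecule, taken from two public data sets and computed anew; they share one pattern of bonds with it: a carbon-carbon bond forms, a carbon-nitrogen bond breaks, a carbon-nitrogen single bond becomes a double bond and a carbon-carbon double bond becomes a single bond. In the steps of one class the same bonds change and the same ones share an atom; the members have at most 10 non-hydrogen atoms.

Let us read the reactant along its chain. It holds a carbon-carbon double bond between C3 and C9, and a cyano group with C5 as its carbon. C3 bears a methyl group and one hydrogen. Its partner in the double bond, C9, bears an amino group and N8. N8 bears one hydrogen and the cyano group, so the path from C3 to C5 runs through C9 and N8. In the step, C3-C5 forms and N8-C5 breaks. N8-C9 rises to a double bond, and C9-C3 drops to a single bond. At the saddle point, the reacting atoms C3, C5, N8 and C9 form a ring of four atoms. The product is an amidine with a new cyano group on C3, which now bears that group, the methyl group, one hydrogen and C9. N8 now bears one hydrogen and C9 alone.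

The two barriers told here count from the minimum at the reactant end of the path; in this class one molecule passes through the saddle point; all at B3LYP-D3(BJ)/def2-SVP in the gas phase, the geometries and harmonic frequencies too. Zero-point energy is what a molecule's vibrations keep at absolute zero; a barrier takes in its change from starting point to saddle point. This step's barrier goes from 49.1 kcal/mol in electronic energy to 47.7 kcal/mol with zero-point energy: by -1.4 kcal/mol. Over 194 counted steps of the class: a median correction of -2.3 kcal/mol, -3.1 kcal/mol to -1.6 kcal/mol for four in five; this step's correction lies over that range. With only the electronic barrier of a further step in hand: take off 2.3 kcal/mol, keep 0.8 kcal/mol as margin; at least four of five counted steps lay inside. 49.1 kcal/mol less 2.3 kcal/mol leaves 46.8 kcal/mol; computed: 47.7 kcal/mol; the gap, 0.9 kcal/mol, lies outside the margin.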